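Groups at the reacting atoms, as drawn in `C=[C:4](/[CH:8]=[CH:3]\C)[NH:9]C>>C=[C:4]1[CH-:8][C@@H:3](C)[N@@H+:9]1C`: C3 carries a methyl group and one hydrogen, N9 carries a methyl group and one hydrogen, and C4, which sits next to both C8 and N9, carries a methylene end. In this step, as in every member of its class, a carbon-nitrogen bond forms and a carbon-carbon double bond becomes a single bond; the members are steps that start from one molecule, all from a public data set and recomputed here. The sorting looks at the changing bonds and at which of them share an atom, at nothing beyond in the molecule; the members hold up to 10 non-hydrogen atoms.

The reactant is a neutral open chain: a diene with a secondary amine nitrogen on one of its inner carbons. C4 is double-bonded to the methylene end and singly bonded to C8 and N9. C8 carries one hydrogen and is double-bonded to C3; across that double bond, C4 and the methyl group on C3 are drawn cis. N9 and C3 are the atoms that link up, and in the reactant they are connected only through C4 and C8. The N9-C3 bond forms, and C8-C3 drops to a single bond. Note for later: the product has a four-membered ring of one nitrogen and three carbons. In it, N9 bears a formal positive charge along with its hydrogen and methyl group, C8 bears a formal negative charge and one hydrogen, C3 is a drawn stereocentre, and C4 holds the methylene end outside the ring.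

Barriers from the minimum at the reactant end of the path, in electronic energy, in the gas phase, on geometries optimised at B3LYP-D3(BJ)/def2-SVP. This step's barrier is 65.0 kcal/mol at B3LYP-D3(BJ)/def2-SVP and 64.4 kcal/mol at ωB97M-V/def2-TZVP: it moves by -0.6 kcal/mol. For that change the class's median is -0.5 kcal/mol over 96 steps computed alike; eight of ten lie between -3.4 kcal/mol and +2.8 kcal/mol; this step lies inside that span. -0.5 kcal/mol: so small is the class's median move between B3LYP-D3(BJ)/def2-SVP and ωB97M-V/def2-TZVP; for a next step of this class computed alike the allowance is what matters, 3.3 kcal/mol around the barrier at B3LYP-D3(BJ)/def2-SVP with the median added; eight of ten or more of the counted steps lay inside. If nothing is added, this step's barrier at B3LYP-D3(BJ)/def2-SVP is 0.6 kcal/mol off the one at ωB97M-V/def2-TZVP; adding the median gives 64.5 kcal/mol and leaves 0.1 kcal/mol: within the allowance. This step is one of the 96 steps counted.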